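`C[C@H:2]1[S:1][CH:8]=[C:7]1C(F)F`

A methyl group sits on C2 and a difluoromethyl group on C7 in the step drawn as `C[C@H:2]1[S:1][CH:8]=[C:7]1C(F)F>>C/[CH:2]=[C:7](\C(F)F)[CH:8]=[S:1]`. C2 and C8 each also carry a hydrogen, and S1 carries no substituent; the ring of the reactant has four atoms, S1, C2, C7 and C8. Reading the two sides against each other, S1-C2 breaks, S1-C8 rises to a double bond, C7-C2 rises to a double bond and C8-C7 drops to a single bond. The methyl group stays on C2 and the difluoromethyl group stays on C7, the two ends of the carbon-carbon double bond drawn in the open chain. As drawn, from left to right, this step is a four-electron ring opening of a 2H-thiete.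

The saddle point and the minima on both sides were optimised at B3LYP-D3(BJ)/def2-SVP; each other level in this discussion is a single point on those structures. Two quantities are open. How high is the barrier, and what is the reaction energy? And how far do these numbers differ from one level to the next?

Here the level is B3LYP-D3(BJ)/def2-SVP in the gas phase, energies are told in electronic energy and a barrier is measured from the reactant at its lowest located minimum, save where something else is named. In the calculation, opening the ring meets a 21.3 kcal/mol barrier in electronic energy above the reactant at its lowest located minimum at B3LYP-D3(BJ)/def2-SVP in the gas phase. The two ends of the step are separated by a -7.4 kcal/mol reaction energy in electronic energy between the reactant and the product, each at its lowest located minimum at B3LYP-D3(BJ)/def2-SVP in the gas phase.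

The single points begin with a change of basis set, and the ring opening then meets a 21.0 kcal/mol barrier in electronic energy above the reactant at its lowest located minimum at B3LYP/6-31G(d)//B3LYP-D3(BJ)/def2-SVP in the gas phase. For the two ends of the step, this calculation returns a -8.0 kcal/mol reaction energy in electronic energy between the reactant and the product, each at its lowest located minimum at B3LYP/6-31G(d)//B3LYP-D3(BJ)/def2-SVP in the gas phase. With B3LYP-D3(BJ)/def2-SVP as the reference, B3LYP/6-31G(d)//B3LYP-D3(BJ)/def2-SVP moves the barrier, counted from the reactant at its lowest located minimum, by no more than 0.3 kcal/mol, in electronic energy in the gas phase: the two values count as about the same.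

Staying with that basis set, the next single point yields a 20.9 kcal/mol barrier in electronic energy above the reactant at its lowest located minimum at B3LYP-D3(BJ)/6-31G(d)//B3LYP-D3(BJ)/def2-SVP in the gas phase. Its counterpart for the two ends is a -7.8 kcal/mol reaction energy in electronic energy between the reactant and the product, each at its lowest located minimum at B3LYP-D3(BJ)/6-31G(d)//B3LYP-D3(BJ)/def2-SVP in the gas phase. With B3LYP-D3(BJ)/def2-SVP as the reference, B3LYP-D3(BJ)/6-31G(d)//B3LYP-D3(BJ)/def2-SVP moves the barrier, counted from the reactant at its lowest located minimum, by no more than 0.4 kcal/mol, in electronic energy in the gas phase: the two values count as about the same.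

Another functional on the basis set of the optimisation provides a 25.4 kcal/mol barrier in electronic energy above the reactant at its lowest located minimum at PBE0-D3(BJ)/def2-SVP//B3LYP-D3(BJ)/def2-SVP in the gas phase. The ends of the step now stand apart by a -2.5 kcal/mol reaction energy in electronic energy between the reactant and the product, each at its lowest located minimum at PBE0-D3(BJ)/def2-SVP//B3LYP-D3(BJ)/def2-SVP in the gas phase. With B3LYP-D3(BJ)/def2-SVP as the reference, PBE0-D3(BJ)/def2-SVP//B3LYP-D3(BJ)/def2-SVP gives a barrier, counted from the reactant at its lowest located minimum, that is 4.1 kcal/mol higher, in electronic energy in the gas phase.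

The final pair of single points uses one further functional with two basis sets. The first of the pair gives a 26.8 kcal/mol barrier in electronic energy above the reactant at its lowest located minimum at M06-2X/6-31G(d)//B3LYP-D3(BJ)/def2-SVP in the gas phase. Beside it stands a -4.4 kcal/mol reaction energy in electronic energy between the reactant and the product, each at its lowest located minimum at M06-2X/6-31G(d)//B3LYP-D3(BJ)/def2-SVP in the gas phase. With B3LYP-D3(BJ)/def2-SVP as the reference, M06-2X/6-31G(d)//B3LYP-D3(BJ)/def2-SVP gives a barrier, counted from the reactant at its lowest located minimum, that is 5.5 kcal/mol higher, in electronic energy in the gas phase. The second of the pair gives a 26.5 kcal/mol barrier in electronic energy above the reactant at its lowest located minimum at M06-2X/6-311+G(d,p)//B3LYP-D3(BJ)/def2-SVP in the gas phase. Its companion for the ends of the step is a -3.7 kcal/mol reaction energy in electronic energy between the reactant and the product, each at its lowest located minimum at M06-2X/6-311+G(d,p)//B3LYP-D3(BJ)/def2-SVP in the gas phase. With B3LYP-D3(BJ)/def2-SVP as the reference, M06-2X/6-311+G(d,p)//B3LYP-D3(BJ)/def2-SVP gives a barrier, counted from the reactant at its lowest located minimum, that is 5.2 kcal/mol higher, in electronic energy in the gas phase.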